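`COC/[CH:2]=[CH:6]/[CH:7]=[CH2:8].COC(=O)C[CH:9]=[O:1]`

Start with what you can see in the drawing: C2 carries a methoxymethyl group, C8 is a bare methylene end, and C9 of the aldehyde carries a methylene that leads on to an ester group. Here is the step: `COC/[CH:2]=[CH:6]/[CH:7]=[CH2:8].COC(=O)C[CH:9]=[O:1]>>COC[C@H:2]1[CH:6]=[CH:7][CH2:8][O:1][C@H:9]1CC(=O)OC`. As drawn, from left to right, this step is a hetero-Diels-Alder reaction of a diene with a heterodienophile. What has to happen? Two bonds form, C2-C9 and C8-O1, and they close a ring of six atoms. C2-C6, C7-C8 and C9-O1 each drop to a single bond, and C6-C7 rises to a double bond.

What would you predict from the structures alone? The forecaster reasoned that the methoxymethyl group would be only a weak donor through its saturated carbon. It expected the ester group to pull electron density inductively and make the carbonyl a moderately better partner than a plain aliphatic aldehyde. The forecaster judged that this pull should lower the barrier somewhat. It reasoned that two pi bonds would give way to two sigma bonds, one of them to oxygen. The forecaster concluded that the step should run downhill, though less so than an all-carbon analogue.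

So how high is the barrier? Unless something else is named, an energy here is an electronic energy at ωB97M-V/def2-TZVP on geometries from B3LYP-D3(BJ)/def2-SVP in the gas phase and a barrier is counted from the separated molecules. On that footing the calculation gives a 21.6 kcal/mol barrier at ωB97M-V/def2-TZVP//B3LYP-D3(BJ)/def2-SVP in the gas phase, in electronic energy, above the separated molecules. The blind forecast of 24.0 kcal/mol for the barrier in electronic energy above the separated molecules at ωB97M-V/def2-TZVP//B3LYP-D3(BJ)/def2-SVP in the gas phase turned out 2.4 kcal/mol too high.

Is that the only number you can quote? Take the kinds of energy in turn. With zero-point energy you get a 24.4 kcal/mol barrier at ωB97M-V/def2-TZVP//B3LYP-D3(BJ)/def2-SVP in the gas phase, in electronic energy with zero-point energy, above the separated molecules. And enthalpy? Here you find a 23.1 kcal/mol barrier at ωB97M-V/def2-TZVP//B3LYP-D3(BJ)/def2-SVP in the gas phase, in enthalpy, above the separated molecules. Now free energy: the computed value is a 39.6 kcal/mol barrier at ωB97M-V/def2-TZVP//B3LYP-D3(BJ)/def2-SVP in the gas phase, in free energy (harmonic, 1 atm), above the separated molecules. Treat the low modes after Grimme and you have a 39.7 kcal/mol barrier at ωB97M-V/def2-TZVP//B3LYP-D3(BJ)/def2-SVP in the gas phase, in free energy (low modes after Grimme, 1 atm), above the separated molecules. The standard state of a free energy for dissolved molecules is the reference concentration, unit molarity, at which each species is counted. Referred to that state, the harmonic treatment gives a 37.7 kcal/mol barrier at ωB97M-V/def2-TZVP//B3LYP-D3(BJ)/def2-SVP in the gas phase, in free energy (harmonic, 1 M), above the separated molecules. With the low modes after Grimme you reach a 37.8 kcal/mol barrier at ωB97M-V/def2-TZVP//B3LYP-D3(BJ)/def2-SVP in the gas phase, in free energy (low modes after Grimme, 1 M), above the separated molecules.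

From where do you count? Every barrier so far starts at the separated molecules. The two partners also form a complex, and from that minimum you get a 26.7 kcal/mol barrier at ωB97M-V/def2-TZVP//B3LYP-D3(BJ)/def2-SVP in the gas phase, in electronic energy, above the complex of the two partners. The same zero in free energy gives a 31.9 kcal/mol barrier at ωB97M-V/def2-TZVP//B3LYP-D3(BJ)/def2-SVP in the gas phase, in free energy (harmonic, 1 atm), above the complex of the two partners. Counted from the complex of the two partners the barrier in electronic energy at B3LYP-D3(BJ)/def2-SVP in the gas phase is 7.7 kcal/mol higher than counted from the separated molecules. One caution: in a basis of this size each partner borrows the other's basis functions once the two are close, which lowers the complex and the transition state by a few kcal/mol against the separated molecules (basis-set superposition).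

Where does the step lead? The path shows a -24.5 kcal/mol reaction energy at ωB97M-V/def2-TZVP//B3LYP-D3(BJ)/def2-SVP in the gas phase, in electronic energy, between the minima at the two ends of the path. The step also has a -22.1 kcal/mol reaction energy at B3LYP-D3(BJ)/def2-SVP in the gas phase, in electronic energy, between the minima at the two ends of the path. The calculation adds a -29.5 kcal/mol reaction energy at ωB97M-V/def2-TZVP//B3LYP-D3(BJ)/def2-SVP in the gas phase, in electronic energy, between the separate, relaxed molecules of the two sides. The blind forecast of -21.0 kcal/mol for the reaction energy in electronic energy between the separate, relaxed molecules of the two sides at ωB97M-V/def2-TZVP//B3LYP-D3(BJ)/def2-SVP in the gas phase turned out 8.5 kcal/mol too high.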